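Which bonds change in `[CH:6]#[N+:7][CH2-:3].COC(=O)CC[C:4]#[CH:8]>>COC(=O)CC[C:4]1=[CH:8][CH:6]=[N:7][CH2:3]1`, and how high is the barrier to that change?

Two bonds have to be made, C6-C8 and C3-C4. The step drawn here, read from left to right, is a 1,3-dipolar cycloaddition of a nitrile ylide to an alkyne. Take the ylide, `[CH:6]#[N+:7][CH2-:3]`: it is a chain of three atoms, in which C6 bears one hydrogen and a triple bond to the positively charged N7, and N7 is joined to C3, a methylene end with the formal negative charge. The alkyne, `[CH:8]#[C:4]CCC(=O)OC`, is terminal: C8 bears one hydrogen, and C4 bears a two-carbon chain that ends in a methyl ester group. The product, `COC(=O)CC[C:4]1=[CH:8][CH:6]=[N:7][CH2:3]1`, is a five-membered ring of four carbons and one nitrogen. No bond is drawn as breaking. In the ring, C8-C4 is drawn double where the alkyne had a triple bond, and C6 bears a double bond to N7 where the ylide had a triple bond. C3 is now a neutral methylene between N7 and C4, and the formal charges are gone.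

Barriers from the separated molecules, in electronic energy, in the gas phase, on geometries optimised at B3LYP-D3(BJ)/def2-SVP. 10.6 kcal/mol at M06-2X/def2-TZVP, 9.9 kcal/mol at ωB97M-V/def2-TZVP: this step's barrier moves by -0.7 kcal/mol between the two. Of its class 143 steps are computed alike: for them that move has a median of -0.4 kcal/mol, and eight of ten lie between -0.7 kcal/mol and 0.0 kcal/mol: this step lies at the lower edge of that span. A small median move, -0.4 kcal/mol: the allowance is what to mind; for a next step computed alike expect the barrier at ωB97M-V/def2-TZVP within 0.4 kcal/mol of its barrier at M06-2X/def2-TZVP plus the class's median: of the steps counted, eight of ten or more bear that out. Left as it stands, this step's 10.6 kcal/mol at M06-2X/def2-TZVP lies 0.7 kcal/mol from its barrier at ωB97M-V/def2-TZVP; the sum with the median, 10.2 kcal/mol, is 0.3 kcal/mol off, within the allowance. This step is one of the 143 steps counted.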